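Student: How close can one come to the saddle point of this ring cleavage from the drawn structures alone?

Let me begin with what the forecaster could see. It had the reactant `C[C@@H:5]1[C:4](=O)[CH2:2][CH2:1]1`, a four-membered ring ketone with a methyl group on C5, and the two products `C[CH:5]=[CH2:1]` and `O=[C:4]=[CH2:2]`. It was also told which bonds change. C5-C4 breaks and C2-C1 breaks, while C5-C1 rises to a double bond and C2-C4 rises to a double bond. It saw no length, no bond order and no energy from any calculation.

From there the forecaster reasoned backwards, from the addition of the two products to each other. It thought that in such an addition the central carbon C4 bonds to the alkene more readily than the terminal carbon C2 does. The forecaster concluded that C2-C1 should be largely broken at the saddle point, and that C5-C4 should be only moderately stretched. It reasoned that the methyl group on C5 weakens C5-C4 somewhat, so that this bond might come out slightly longer than in a ring lacking the methyl group.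

For the barrier, the forecaster assumed a typical height for the addition of the two products and expected the cleavage to cost energy overall. It thought that the cleavage barrier should be what these two contributions give when stacked. The forecaster judged the orientation unfavourable, because C4 is joined to the methyl-bearing carbon and the developing positive charge would fall on the primary carbon C1, and it expected this to push the barrier up further. On the look of the transition state, the forecaster argued that an energy-consuming step with C2-C1 so strongly broken should have a late one.

The RGD1 data set reports no path followed from this saddle point at a DFT level; it assigned the saddle point to this reaction with a trained classifier. The saddle point and the energies are the set's: electronic energies at B3LYP-D3/TZVP in the gas phase, each side as the set optimised it, each molecule on its own. Ours, at B3LYP-D3(BJ)/def2-SVP on the set's geometries, are the bond orders (Wiberg, IAO basis) and the IAO charges.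

Take the geometry before the energies. The optimised saddle point has C5-C4 measuring 1.76 Å at the transition state. For this bond, the forecast of 1.75 Å for C5-C4 was 0.01 Å too short, which counts as a hit. The other breaking bond appears with C2-C1 measuring 2.45 Å. The forecast of 2.45 Å for C2-C1 was exactly right, which counts as a hit.

The bond orders say how much of each bond remains in this one picture: the calculation finds a C5-C4 bond order of 0.60 and a C2-C1 bond order of 0.35. Expressed as shares, C5-C4 has made 37% of its change in bond order, and C2-C1 has made 65% of its change in bond order. Averaging gives one figure: on average the two breaking bonds stand at 51% of their change in bond order. As to where the saddle point stands between the two sides, the blind forecast that the transition state would be late does not hold: the transition state is central.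

Now the energies. Between reactant and products the data set has a reaction energy of 20.2 kcal/mol. The back reaction faces a reverse barrier above the separate products that comes to 28.7 kcal/mol. The cleavage itself has a barrier above the reactant that comes to 48.9 kcal/mol. On that height, the blind forecast of 57.0 kcal/mol for the barrier was 8.1 kcal/mol too high.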